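`C[N+:6](C)([CH2:8][CH3:3])[CH-:1][c:4]1cccnc1`

H3-C3 and C8-N6 are the bonds that break and H3-C1 is the bond that forms, in the step `C[N+:6](C)([CH2:8][CH3:3])[CH-:1][c:4]1cccnc1>>[CH2:3]=[CH2:8].C[N:6](C)[CH2:1][c:4]1cccnc1`. As drawn, from left to right, this step is an alpha',beta elimination of a free ammonium ylide over five centres, the ylide carbon taking the beta hydrogen, giving an alkene and a tertiary amine. The reactant is a single molecule carrying two formal charges: N6 is a quaternary nitrogen with a formal plus charge, and C1, bonded directly to it, is a carbon with a formal minus charge. The pyridine ring stands on C1 through C4, a ring carbon one atom removed from the ring nitrogen. The ethyl group on N6 holds the other reacting atoms: C8 is its methylene carbon and C3 its methyl carbon, which bears H3. The five centres are C1, N6, C8, C3 and H3. H3-C3 breaks and H3-C1 forms, which places H3 on C1. C8-N6 breaks, and N6 becomes a neutral amine nitrogen. C3-C8 rises to a double bond. The product side has two separate molecules. One is ethene, built on C3 and C8. The other is the tertiary amine, in which C1 is a methylene carbon holding the former H3. Both products are neutral as drawn. Energies, geometries and harmonic frequencies alike come from B3LYP-D3(BJ)/def2-SVP, gas phase; the class is one in which one molecule becomes two; each reaction energy is the difference between the separate, relaxed molecules of the two sides: what the product side has, less what the reactant side has; 298.15 K, every species an ideal gas at 1 atm. This step has an electronic reaction energy of -25.5 kcal/mol; in free energy it stands at -40.3 kcal/mol: a correction of -14.8 kcal/mol. The entropy term alone comes to -12.2 kcal/mol: two molecules move and turn freely where one did, and what was vibration is now free motion; beside the entropy term stands -2.6 kcal/mol of zero-point energy and thermal enthalpy. Taking every class together, over 8,144 computed steps in which one molecule becomes two, none larger than 24 non-hydrogen atoms, -15.1 kcal/mol is the median correction, and from -17.1 kcal/mol to -13.3 kcal/mol lie four in five; without a class to go by, the estimate is the electronic reaction energy less 15.1 kcal/mol, give or take 2.0 kcal/mol. That margin comes from the steps counted, most of which lose a small molecule, and does not hold for every class: many steps that split a molecule take off about 18 kcal/mol. In this one class 34 steps are counted: median correction -14.8 kcal/mol, four fifths of them between -15.4 kcal/mol and -14.6 kcal/mol; the step told here stands inside that range. On a further step of the class the estimate of the reaction energy in free energy is its electronic reaction energy less 14.8 kcal/mol, give or take 0.6 kcal/mol, as far as that range reaches from the median; neither margin says how accurate a reaction energy is at this level: each measures the spread of the correction. Here the rule by the count of molecules yields -40.6 kcal/mol and the calculation -40.3 kcal/mol: a gap of 0.3 kcal/mol, inside that rule's margin of 2.0 kcal/mol. With the class's median, -25.5 kcal/mol less 14.8 kcal/mol, the estimate for this step, -40.3 kcal/mol, meets the computed value to the tenth; on this step the class's rule is the closer of the two.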